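Start with what sits on each reacting atom in `C[C:1](=[O:6])[C:4](c1ccncc1)=[C:3]=[O:10]`. C1 carries a methyl group and the double bond to O6. C4, its neighbour, carries the pyridyl ring and is double bonded to C3. C3 is the ketene carbon, with O10 on its other side. The four atoms O6, C1, C4 and C3 make a chain with O6 and C3 as its ends. The other molecule is `C[C:7]#[CH:8]`, where C7 carries a methyl group, C8 carries a hydrogen, and the two are joined by the triple bond.

The fork comes down to which alkyne carbon goes to which end of the chain. On the path named substituted carbon at ketene carbon, C3-C7 and O6-C8 form, giving `C[c:1]1[o:6][cH:8][c:7](C)[c:3](=[O:10])[c:4]1-c1ccncc1`. On the path named substituted carbon at acyl oxygen, C3-C8 and O6-C7 form, giving `C[c:7]1[cH:8][c:3](=[O:10])[c:4](-c2ccncc2)[c:1](C)[o:6]1`. Both products are rings of six atoms, one of them oxygen. In both, C1-C4 rises to a double bond, C7-C8 drops from a triple to a double bond, and O6-C1 and C4-C3 each drop to a single bond.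

The forecaster reasoned that C3 would be the electrophilic end of the chain. The forecaster thought that the methyl group would polarize the triple bond and make the terminal carbon C8 the nucleophilic one. The forecaster reasoned that C7 would best carry the positive character developing once one bond had been made. That pairing would put C3 with C8 and O6 with C7. The forecaster also argued, mistakenly, that a methyl-bearing C7 arriving at C3 would press its methyl against the pyridyl ring on C4; in fact the C3 carbonyl lies between the two groups. On the same mistaken picture, bringing that methyl toward O6 would place it beside the small methyl on C1, though O6 lies between the carbons that carry them. The forecaster expected that the substituted carbon at acyl oxygen path would have the lower barrier. The forecaster judged that the gap would be a clear one and no marginal difference.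

Unless something else is named, an energy here is an electronic energy at ωB97M-V/def2-TZVP on geometries from B3LYP-D3(BJ)/def2-SVP in the gas phase, and a barrier is counted from the separated molecules. On the order of the two paths, the blind forecast that the substituted carbon at acyl oxygen path would have the lower barrier holds: the barrier in electronic energy above the separated molecules at ωB97M-V/def2-TZVP//B3LYP-D3(BJ)/def2-SVP in the gas phase on the substituted carbon at ketene carbon path, 24.5 kcal/mol, is higher than that on the substituted carbon at acyl oxygen path, 19.8 kcal/mol. The blind forecast of 4.0 kcal/mol for the gap by which the substituted carbon at acyl oxygen path would lie below the other, both barriers taken in electronic energy above the separated molecules at ωB97M-V/def2-TZVP//B3LYP-D3(BJ)/def2-SVP in the gas phase, came out 0.7 kcal/mol too small, which counts as a hit. In the calculation, the substituted carbon at acyl oxygen path is favoured over the substituted carbon at ketene carbon path, of the paths computed, and the barrier in electronic energy above the separated molecules at ωB97M-V/def2-TZVP//B3LYP-D3(BJ)/def2-SVP in the gas phase of the substituted carbon at acyl oxygen path lies 4.7 kcal/mol below that of the substituted carbon at ketene carbon path.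

What do the two transition states look like? By bond order is meant the Wiberg bond order in the IAO basis, by charge the IAO charge, at B3LYP-D3(BJ)/def2-SVP. The transition state is early in both paths. Take the path that joins C7 to C3 and C8 to O6. Here C3-C7 has covered 34% of the way to its product bond order at the transition state of the substituted carbon at ketene carbon path, and O6-C8 has covered 18% of the way to its product bond order. At the transition state of the substituted carbon at ketene carbon path, C3-C7 is further along than O6-C8. On the other path the alkyne carbons trade places, with C8 going to C3 and C7 going to O6. There C3-C8 has covered 37% of the way to its product bond order at the transition state of the substituted carbon at acyl oxygen path, and O6-C7 has covered 9% of the way to its product bond order. At the transition state of the substituted carbon at acyl oxygen path, O6-C7 is less advanced than C3-C8.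

Now the charges, beginning with the two ends of the chain. At the oxygen end, the charge on O6 at the transition state of the substituted carbon at ketene carbon path, -0.44 e, is more positive than that at the transition state of the substituted carbon at acyl oxygen path, -0.47 e. At the ketene end, the charge on C3 at the transition state of the substituted carbon at ketene carbon path, 0.43 e, and that at the transition state of the substituted carbon at acyl oxygen path, 0.42 e, are about the same. That leaves the alkyne carbons, and here it helps to keep the labels straight: C7 has the methyl group in both paths, C8 the hydrogen. One transition state has C8 with a charge of -0.07 e at the transition state of the substituted carbon at ketene carbon path and C7 with a charge of -0.06 e. The other has C7 with a charge of 0.15 e at the transition state of the substituted carbon at acyl oxygen path and C8 with a charge of -0.25 e.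

The two products differ in where the alkyne's methyl group ends up: beside the ring oxygen or beside the ring carbonyl. For this pair of rings, the reaction energy in electronic energy between the separate, relaxed molecules of the two sides at ωB97M-V/def2-TZVP//B3LYP-D3(BJ)/def2-SVP in the gas phase on the substituted carbon at acyl oxygen path, -60.0 kcal/mol, is lower than that on the substituted carbon at ketene carbon path, -58.0 kcal/mol. Beside the first pair of barriers I keep a second pair: the barrier in electronic energy above the separated molecules at B3LYP-D3(BJ)/def2-SVP in the gas phase on the substituted carbon at ketene carbon path, 18.4 kcal/mol, is higher than that on the substituted carbon at acyl oxygen path, 14.2 kcal/mol.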